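The forecaster could see the structures, the bonds that change, the level, the medium and what was asked, and it could see no number of the calculation. The reaction as drawn is `C[C:3](C)=[C:9]=O.C[C:6]#[C:4]c1ccco1>>C[C:3]1(C)[C:9](=O)[C:6](C)=[C:4]1c1ccco1`. As drawn, from left to right, this step is a [2+2] cycloaddition of a ketene with an alkyne to a cyclobutenone. Partner A is `C[C:3](C)=[C:9]=O`, which bears C3 and C9, and partner B is `C[C:6]#[C:4]c1ccco1`, which bears C4 and C6. C3 carries two methyl groups and is drawn double-bonded to C9, which is drawn double-bonded to the oxygen. C6 carries a methyl group, C4 carries the furan ring, and a triple bond joins the two. C3-C4 and C9-C6 are the bonds that form. C3-C9 is drawn double in partner A and single in the product, and C6-C4 is drawn triple in partner B and double in the product. The product ring has four members, and the furan ring stays attached as a substituent.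

The forecaster reasoned that the central carbon C9 would be the electrophile. It reasoned that C6 would attack C9 first, while C3-C4 would lag well behind. The forecaster assumed that the furan ring would feed electron density into the triple bond. It reasoned that C6 would then carry the largest nucleophilic coefficient and that C4 would bear positive charge eased by the ring oxygen. One would therefore expect C9-C6 to be largely formed at the transition state and C3-C4 to be long and barely begun. The forecaster argued that the linear alkyne carbons would have to bend. It argued that the triple bond would give up bonding in the new ring, so a real barrier should remain even with the furan ring attached. The forecaster judged that one bond largely formed and the other barely begun, in a strongly exothermic ring closure, would mean an early transition state.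

For the energies, barriers are counted from the complex of the two partners; unless something else is named they are given in enthalpy, in the gas phase, at ωB97M-V/def2-TZVP//B3LYP-D3(BJ)/def2-SVP. The overall step comes out in the calculation as a -42.8 kcal/mol reaction energy in enthalpy between the minima at the two ends of the path at ωB97M-V/def2-TZVP//B3LYP-D3(BJ)/def2-SVP in the gas phase. The climb to the transition state is a 23.7 kcal/mol barrier in enthalpy above the complex of the two partners at ωB97M-V/def2-TZVP//B3LYP-D3(BJ)/def2-SVP in the gas phase. The blind forecast of 23.0 kcal/mol for the barrier in enthalpy above the complex of the two partners at ωB97M-V/def2-TZVP//B3LYP-D3(BJ)/def2-SVP in the gas phase came out 0.7 kcal/mol too low, which counts as a hit.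

The ring of the product carries C9-C6 at 1.48 Å at the product end of the path and C3-C4 at 1.54 Å. The optimised transition state has C9-C6 at 1.85 Å at the transition state. The forecast of 1.92 Å for C9-C6 came out 0.07 Å too long, which counts as a hit. The other forming bond appears as C3-C4 at 3.01 Å. The forecast of 2.50 Å for C3-C4 came out 0.51 Å too short. This structure has a single imaginary frequency of 398i cm-1. C9-C6 makes up 98% of the stretching of the two forming bonds in the imaginary mode, while C3-C4 makes up 2% of the stretching of the two forming bonds in the imaginary mode.

The charges are IAO charges and the bond orders are of Wiberg's kind, in the IAO basis, at B3LYP-D3(BJ)/def2-SVP. Turning to the frontier orbitals, the gap from the HOMO of partner B to the LUMO of partner A at B3LYP-D3(BJ)/def2-SVP, 5.0 eV, is smaller than the gap from the HOMO of partner A to the LUMO of partner B at B3LYP-D3(BJ)/def2-SVP, 5.3 eV. Charge passes between the two molecules on the way up: partner B has given up 0.23 e of charge at the transition state, and partner A has taken up 0.23 e of charge at the transition state. The forming bonds appear as C9-C6 with a bond order of 0.46 at the transition state and C3-C4 with a bond order of 0.08. Within the two partners the structure keeps C3-C9 with a bond order of 1.53 and C6-C4 with a bond order of 2.25. C9-C6 has made 44% of its change in bond order, and C3-C4 has made 8% of its change in bond order. On average the two forming bonds stand at 26% of their change in bond order. On where the saddle point stands along the path, the blind forecast that the transition state would be early holds: the transition state is early.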